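The bonds that have to be made and broken in `CC/[C:5](=[C:10](\C)[CH-:3][N+:1](C)=[CH2:7])[CH3:2]>>CC[C:5](/[C:10](C)=[CH:3]\[N:1](C)[CH3:7])=[CH2:2]` are H2-C7, which forms, and H2-C2, which breaks. As drawn, from left to right, this step is a [1,6] shift of hydrogen from a methyl group, cis to the dipole on the far carbon of the vinyl group, to the methylene end of a vinyl azomethine ylide, giving an N-methyl-1-aminodiene. The reactant is a neutral molecule with separated formal charges: N1 bears the positive charge and C3, a carbon with one hydrogen, bears the negative charge. N1 also carries a methyl group; it is joined to C3 by a single bond and to the methylene carbon C7 by a double bond. C3 is bonded to C10, which bears a methyl group and is double-bonded to C5. C5 carries an ethyl group and the methyl carbon C2, the source of H2. The product has no formal charges. C7 is now a methyl group on N1, with the former H2 as its third hydrogen, and N1-C7 drops to a single bond. C2 is a terminal methylene carbon, and C2-C5 rises to a double bond. C10-C3 also rises to a double bond, while C5-C10 drops to a single bond that links the two double bonds of the diene. In this class one molecule passes through the saddle point; its barriers here are measured from the reactant at its lowest located minimum, at B3LYP-D3(BJ)/def2-SVP, gas phase, on that level's own geometries and harmonic frequencies. The zero-point energy is the vibrational energy left at absolute zero; the saddle point's share less the starting point's is added to the electronic barrier. With zero-point energy the barrier of this step reads 2.0 kcal/mol, in electronic energy 3.7 kcal/mol: they differ by the correction, -1.7 kcal/mol. Four in five of 127 counted steps of the class show a correction from -2.1 kcal/mol to -1.2 kcal/mol, median -1.6 kcal/mol; this step's correction lies inside that range. Take 1.6 kcal/mol off a further step's electronic barrier to estimate its barrier with zero-point energy; of the class's counted steps at least four in five lay within the margin, 0.5 kcal/mol. 3.7 kcal/mol less 1.6 kcal/mol leaves 2.1 kcal/mol; computed: 2.0 kcal/mol; the gap, 0.1 kcal/mol, lies inside the margin.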